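`C/[CH:5]=[N+:6](/C)[O-:3].C/[N:7]=[CH:1]/CC(F)F`

The bonds at issue, C5-C1, O3-N7, C5-N6 and C1-N7, carry their atom labels in the reaction as drawn: `C/[CH:5]=[N+:6](/C)[O-:3].C/[N:7]=[CH:1]/CC(F)F>>C[C@H:5]1[N:6](C)[O:3][N:7](C)[C@@H:1]1CC(F)F`. As drawn, from left to right, this step is a 1,3-dipolar cycloaddition of a nitrone to an imine. This way round is one of two ways in which these two partners could add; calculation alone does not settle which way such partners take in an experiment.

The nitrone on the left is built on an open chain of three atoms, C5, N6 and O3. C5 is doubly bonded to N6, which bears the formal positive charge, and O3 carries the formal negative charge. C5 bears a methyl group and one hydrogen, and N6 bears a methyl group. The imine has its double bond between C1 and N7. N7 bears a methyl group, and C1 bears one hydrogen and a methylene carbon that carries a difluoromethyl group. The product side holds one molecule, a saturated five-membered ring with the atoms in the order C5, N6, O3, N7, C1. Two single bonds are new on that side: C5-C1 joins the two carbons of the partners' double bonds, and O3-N7 joins the nitrone's oxygen to the imine's nitrogen. C5-N6 drops to a single bond, and C1-N7 drops to a single bond. The drawing shows no pair of atoms losing its bond outright. The product is drawn with no formal charges. C5 and C1 are stereocentres in the product, each drawn with a defined configuration.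

Both reaction energies are taken between the separate, relaxed molecules of the two sides, the reactant side's energy being taken off the product side's; the class is one in which two molecules become one; geometries, harmonic frequencies and energies are all computed at B3LYP-D3(BJ)/def2-SVP in the gas phase; each species counts as an ideal gas at 1 atm, 298.15 K. This step's reaction energy: 2.4 kcal/mol in electronic energy, 21.3 kcal/mol in free energy; the correction is +18.9 kcal/mol. The entropy term alone comes to +16.1 kcal/mol: the product is one molecule where two moved and turned freely, and that motion is now vibration; the rest of the correction, +2.8 kcal/mol, is zero-point energy and thermal enthalpy. Over all 22,021 computed steps in which two molecules become one, whatever their class, none larger than 28 non-hydrogen atoms, the corrections centre on a median of +18.1 kcal/mol, with four in five between +16.1 kcal/mol and +19.7 kcal/mol; so a step of no known class is estimated by its electronic reaction energy plus 18.1 kcal/mol, with 2.0 kcal/mol as the margin. The margin is too narrow for some kinds of joining, though, whose correction is only about 15 kcal/mol. Narrowed to this class (73 counted steps) the median correction is +17.6 kcal/mol and four in five fall between +17.0 kcal/mol and +18.6 kcal/mol; the step told here stands over that range. The reaction energy in free energy of a further step of this class is estimated by its electronic reaction energy plus 17.6 kcal/mol, the margin being 1.0 kcal/mol, as far as that range reaches from the median; a margin here is on the correction alone, not on the reaction energy's own accuracy. On this step, by the count of molecules alone, 2.4 kcal/mol plus 18.1 kcal/mol gives 20.5 kcal/mol, 0.8 kcal/mol from the computed 21.3 kcal/mol: inside the count's margin of 2.0 kcal/mol. By the class's median, 2.4 kcal/mol plus 17.6 kcal/mol, the estimate for this step is 20.0 kcal/mol: a gap of 1.3 kcal/mol to the computed 21.3 kcal/mol, outside the class's margin of 1.0 kcal/mol; of the two the rule by the count of molecules lands nearer.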